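`Clc1ccc(C[S:7][O:4][CH2:8][C:6]#[CH:2])cc1`

Ring to watch: S7, O4, C8, C6 and C2, five atoms at the transition state of this step: `Clc1ccc(C[S:7][O:4][CH2:8][C:6]#[CH:2])cc1>>Clc1ccc(C[S@:7]([CH:2]=[C:6]=[CH2:8])=[O:4])cc1`. The reactant is an open chain with a sulfur-oxygen single bond inside it. On one side, S7 carries a benzyl group through that group's methylene carbon, and the benzene ring has a chlorine para to that methylene. On the other side, O4 is bonded to C8, a methylene carbon with two hydrogens. C8 is joined to C6, and C6 is triple-bonded to C2, the terminal alkyne carbon, which bears one hydrogen. S7 and C2 are the two ends of this stretch, with no bond between them in the reactant. In the one step drawn, C2-S7 forms and C8-O4 breaks. Around the ring, O4-S7 rises to a double bond, C6-C8 rises to a double bond, and C2-C6 goes from triple to double. In the product, S7 is a stereocentre bearing O4 as a double-bonded oxygen and C2 as its new substituent. C2, C6 and C8 make up a new allene, with C8 as its terminal methylene end.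

For this reaction's class there is a card (the numbers of one class's reactions, counted together), made from 38 reactions that we computed ourselves; as drawn, each is a [2,3]-sigmatropic rearrangement of a propargylic sulfenate to an allenyl sulfoxide; these reactions all start from a prop-2-ynyl sulfenate whose sulfur stands on a CH2 group. All energies here are electronic, at ωB97M-V/def2-TZVP//B3LYP-D3(BJ)/def2-SVP in the gas phase, and a barrier is measured from the minimum at the reactant end of the path. 23.1 kcal/mol is the card's median barrier, and 22.3 kcal/mol to 24.0 kcal/mol holds eight of ten of its barriers. On its own members, one left out at a time, the card's estimate errs by 0.5 kcal/mol on the mean and stays within two kcal/mol for 100% of them. For this reaction, left out of the count, the card says 23.1 kcal/mol. The calculation on this reaction itself puts the barrier at 23.3 kcal/mol. Held against the range that eight in ten of the card's barriers fill, this barrier lies inside it. The estimate came out 0.2 kcal/mol too low, a miss smaller than the card's mean error of 0.5 kcal/mol. At the saddle point, C2-S7 measures 2.27 Å to 2.37 Å in eight of ten of the card's reactions, 2.32 Å by the card's estimate and 2.31 Å in the calculation; C8-O4 measures 1.83 Å to 1.94 Å in eight of ten of the card's reactions, 1.87 Å by the card's estimate and 1.84 Å in the calculation.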